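`CC(C)[N+:8]([BH3-:4])=[CH2:5]`

H4-C5 has to be made and B4-H4 has to be broken in `CC(C)[N+:8]([BH3-:4])=[CH2:5]>>CC(C)[N:8]([BH2:4])[CH3:5]`. As drawn, from left to right, this step is a hydride shift from boron to carbon in the Lewis adduct of a borane and an imine. The step starts from the Lewis adduct of the borane and the imine, and the B-N bond stays; the saddle point and the path are computed here for that adduct alone, in the gas phase. On the reactant side, N8 carries a formal positive charge and has three partners: B4, the isopropyl group through its central carbon, and C5, to which it is drawn with a double bond. C5 is a methylene end with two hydrogens. B4 carries a formal negative charge and three hydrogens, H4 among them. The product is a neutral molecule, and none of its atoms carries a formal charge. H4 passes from B4 to C5. C5 is now a methyl group on N8, and C5-N8 drops to a single bond. B4 has two hydrogens on the product side, and its third partner is N8. N8 there has three single bonds: to B4, to C5 and to the isopropyl group. The energies are electronic, in the gas phase; the two levels differ in how the energy is computed, not in the structures: the geometries are those of B3LYP-D3(BJ)/def2-SVP; by reaction energy is meant the difference between the reactant and the product, each at its lowest located minimum. At B3LYP-D3(BJ)/def2-SVP this step's reaction energy is -29.3 kcal/mol; at B3LYP-D3(BJ)/def2-TZVP it is -28.0 kcal/mol; that is a shift of +1.3 kcal/mol. In this class, with 108 steps counted, the same change of level shifts the reaction energy by +1.3 kcal/mol in the median, by +0.9 kcal/mol to +1.6 kcal/mol in eight of ten; this step, one of those counted, lies inside that span. For a further step in this class, the reaction energy at B3LYP-D3(BJ)/def2-TZVP is estimated as the one at B3LYP-D3(BJ)/def2-SVP plus 1.3 kcal/mol, allowing 0.4 kcal/mol (how far that span reaches from its median); the margin tells how well the one level can stand in for the other in this class, not how accurate either is. Worked on this step, -29.3 kcal/mol plus 1.3 kcal/mol makes -28.0 kcal/mol: the value at B3LYP-D3(BJ)/def2-TZVP, to the tenth; the rule aside, 1.3 kcal/mol separates the value at B3LYP-D3(BJ)/def2-SVP from the value at B3LYP-D3(BJ)/def2-TZVP.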